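`C[N+:1]([B-:3](F)(F)[CH2:5][C:4](c1cccc(C#N)c1)=[CH2:2])=[CH2:9]>>C[N:1]([B:3](F)F)[CH2:9][CH2:2][C:4](c1cccc(C#N)c1)=[CH2:5]`

`CC(C)[C:4](=[CH2:2])[CH2:5][B-:3](F)(F)[N+:1](C)=[CH2:9]>>CC(C)[C:4]([CH2:2][CH2:9][N:1](C)[B:3](F)F)=[CH2:5]`

One class holds both reactions shown: taken from left to right as drawn, either one is a transfer of the allyl group from boron to the imine carbon within the adduct of an allylborane with an imine, over a ring of six, giving an aminoborane.

Both reactions share one frame of labelled atoms. On the left-hand side, N1 carries a methyl group and a double bond to the methylene carbon C9, and it is also bonded to B3. Besides N1, B3 bears two fluorines and the methylene carbon C5. C5 is joined to C4, and C4 is double-bonded to the methylene end C2. N1 has a formal positive charge and B3 a formal negative charge. On the right-hand side of each reaction stands an uncharged aminoborane: N1 bears the methyl group, B3 with its two fluorines, and C9. C9 is joined to C2, C2 to C4, and C4 is double-bonded to the methylene end C5. The bond changes are the same in both reactions. C2-C9 is a new bond, and C5-B3 is lost. C4-C5 rises to a double bond, C2-C4 drops to a single bond, and N1-C9 drops to a single bond. The one group that is changed stands on C4: a 3-cyanophenyl group in the 3-cyanophenyl member and an isopropyl group in the isopropyl member. On both sides of each reaction this group sits directly on C4, an atom whose bonds change. It is next to C2 and C5, and further off from C9, B3 and N1.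

Neither the kind of energy nor the level changes: each number is an electronic reaction energy at B3LYP-D3(BJ)/def2-SVP; reactants and products keep their gas-phase structures, and the solvent model is applied to these in a single-point calculation; reaction energies are ranked with their signs, the more negative being the lower, and not ranked at 1.0 kcal/mol or less apart; both reaction energies are defined alike: the difference between the reactant and the product, each at its lowest located minimum, with the left-hand side subtracted.

In the gas phase the reaction energy of the 3-cyanophenyl member is -24.0 kcal/mol and that of the isopropyl member -26.5 kcal/mol: the isopropyl member is lower in reaction energy by 2.5 kcal/mol.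

Taken in a conductor-like polarizable continuum model of toluene, the reaction energy is -21.1 kcal/mol in the 3-cyanophenyl member's case and -22.7 kcal/mol in the isopropyl member's: the isopropyl member is lower in reaction energy by 1.6 kcal/mol.

Run the isopropyl member's reaction forwards and the 3-cyanophenyl member's backwards, on paper: the energy of that exchange is the isopropyl member's reaction energy less the 3-cyanophenyl member's.

Putting the conductor-like model of toluene in place of the gas phase shifts the 3-cyanophenyl member's reaction energy by +2.9 kcal/mol and the isopropyl member's by +3.8 kcal/mol; the difference reads -2.5 kcal/mol in the gas phase and -1.6 kcal/mol in the conductor-like model of toluene and so changes by 0.9 kcal/mol.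

For 182 counted pairs from 134 reactions of the class, the median sizes are 3.0 kcal/mol for the shift of a reaction energy and 0.3 kcal/mol for the change of a difference; in eight pairs out of ten the change stays at 0.6 kcal/mol or less; a lower member is named in the gas phase in 102 pairs; in the conductor-like model of toluene that member stays lower in 95, gives way in none, and the call is too close in 7; this pair is one of the pairs counted for the class.

Looking ahead to the next pair of this class, the difference in the gas phase serves as the estimate in the conductor-like model of toluene, to within 0.6 kcal/mol eight times out of ten; of the 102 ranked pairs the ranking survives in 95; one reaction energy alone shifts by 3.0 kcal/mol in the median, at least double the 0.3 kcal/mol of a difference; what is measured is the change of medium, not the error of the continuum model.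

Held against that rule, this pair's difference changes by 0.9 kcal/mol, outside the rule's 0.6 kcal/mol; the isopropyl member stays the lower member, in the gas phase and in the conductor-like model of toluene.

How often such an estimate holds was counted on some computed cases of the class; for further cases it may hold less often.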